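Question: how does the four-membered ring of `NC1C(=O)OC1=O` come apart into `NC=C=O` and `O=C=O`, what does the transition state look like, and what does the passage cost?

The forecaster could see the drawn structures, the list of bonds that change, and the level and medium that were asked for. It could see no energy, no length and no bond order from the calculation. With labels, the step is `N[CH:9]1[C:4](=O)[O:7][C:5]1=O>>N[CH:9]=[C:4]=O.O=[C:5]=[O:7]`. The reactant is a ring of four atoms, C9, C4, O7 and C5. C9 carries the amino group, and both C4 and C5 carry a carbonyl oxygen outside the ring. C9-C5 breaks and C4-O7 breaks. What remains of the ring are the pairs C9 with C4 and C5 with O7, and each pair ends up in its own product.

The forecaster reasoned that opening a small ring into two cumulated fragments should release energy, and it expected the barrier to be low for a fragmentation of this type. The forecaster thought that the nitrogen lone pair would support the growing double bond between C9 and C4. It reasoned that negative charge arising on O7 would be spread over the nascent carbon dioxide unit. The forecaster concluded that C4-O7 should be the more stretched of the two breaking bonds, while C9-C5 should be stretched less. On the position of the saddle point, the forecaster argued that a step releasing energy should not have a late transition state, and it argued that the ring would have to distort before the fragments could appear. Its guess for the position was therefore central.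

Now the calculation, beginning with the geometry. At the start, the optimised ring has C9-C5 at 1.54 Å at the reactant end of the path and C4-O7 at 1.40 Å. The saddle point, where the reacting atoms form a ring of four atoms, is marked by a single imaginary frequency of 433i cm-1. There the carbon-carbon bond appears as C9-C5 at 1.81 Å at the transition state. On this distance, the forecast of 1.95 Å for C9-C5 came out 0.14 Å too long, which counts as a hit. The carbon-oxygen bond of the ring appears as C4-O7 at 2.20 Å. The forecast of 2.05 Å for C4-O7 came out 0.15 Å too short, which counts as a hit.

The next question is how far each bond has come in electronic terms. A word on definitions: the charges are IAO charges and the bond orders are of Wiberg's kind, in the IAO basis, at B3LYP-D3(BJ)/def2-SVP. The breaking bonds show a bond order of 0.51 for C9-C5 at the transition state and a bond order of 0.20 for C4-O7. The other two bonds of the ring show a bond order of 1.18 for C9-C4 and a bond order of 1.51 for C5-O7. Counted as progress, C9-C5 stands at 44% of its change in bond order, and C4-O7 stands at 80% of its change in bond order. As for the sequence, along the path C4-O7 changes before C9-C5, and the path has a single stage. For the pair as a whole, the two breaking bonds have made 62% of their change in bond order on average at the transition state. Regarding where the saddle point lies on the path, the blind forecast that the transition state would be central does not hold: the transition state is late.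

The charges tell how the electrons move on the way there. The ring oxygen goes from O7 with a charge of -0.35 e at the reactant end of the path to O7 with a charge of -0.49 e at the transition state. Its partner in the carbon dioxide fragment goes from C5 with a charge of 0.51 e at the reactant end of the path to C5 with a charge of 0.56 e at the transition state.

Last come the energies. The convention is this: energies are given in electronic energy at ωB97M-V/def2-TZVP//B3LYP-D3(BJ)/def2-SVP in the gas phase, unless something else is named, and a barrier is counted from the minimum at the reactant end of the path. Between the ends of the path, the calculation finds a reaction energy in electronic energy between the minima at the two ends of the path at ωB97M-V/def2-TZVP//B3LYP-D3(BJ)/def2-SVP in the gas phase that comes to 3.4 kcal/mol. At this level and between these minima, the forecaster's guess that the step would release energy does not hold. For the climb to the saddle point, two other functionals can be asked beforehand. One yields a barrier of 28.5 kcal/mol in electronic energy above the minimum at the reactant end of the path at B3LYP-D3(BJ)/def2-SVP in the gas phase. Another yields a barrier of 32.1 kcal/mol in electronic energy above the minimum at the reactant end of the path at M06-2X/def2-TZVP//B3LYP-D3(BJ)/def2-SVP in the gas phase. The reference functional of this answer yields a barrier of 32.4 kcal/mol in electronic energy above the minimum at the reactant end of the path at ωB97M-V/def2-TZVP//B3LYP-D3(BJ)/def2-SVP in the gas phase. Against that value, the blind forecast of 23.0 kcal/mol for the barrier in electronic energy above the minimum at the reactant end of the path at ωB97M-V/def2-TZVP//B3LYP-D3(BJ)/def2-SVP in the gas phase came out 9.4 kcal/mol too low.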